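On seeing `[H]/N=[C:9](\[C:8](=O)O)[C:6](=O)[N:2](N)N` beside `N=[C:9]=[C:6]=O` and `N[N:2](N)[C:8](=O)O`, the forecaster thought of a fragmentation in which a nitrogen changes its carbon partner. As drawn, N2 is bonded to the acyl carbon C6, C6 to the imine carbon C9, and C9 to the carboxyl carbon C8. Between reactant and products N2-C8 forms, while C8-C9 breaks and N2-C6 breaks. The reacting atoms N2, C6, C9 and C8 make up a ring of four atoms at the transition state.

How high did the forecaster put the barrier? It reasoned that a four-membered ring in which a carbon-carbon bond has to break would cost a great deal. The forecaster thought that the lone pair on N2 could reach the carboxyl carbon while N2 was still partly bound to C6, and that this should help. The forecaster argued that the two amino groups on N2 would make it a better donor and would weaken its amide conjugation. Even with that help it expected a very costly step.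

Where did the forecaster place the transition state? The forecaster judged the cumulene product to be a poorly stabilised species, so it expected the products to lie well above the reactant. The forecaster concluded that the transition state should therefore look like the products, and it guessed a late position.

What followed for the two bonds at N2? The forecaster pictured N2-C6 as largely broken, and it expected a long separation there. The new bond N2-C8 should be well advanced in the forecaster's view, but it was expected to stay longer than a finished bond of the carbamic acid.

The saddle point and the energies are the RGD1 data set's: electronic energies at B3LYP-D3/TZVP in the gas phase, each side as the set optimised it, each molecule on its own. The set assigned the saddle point to this reaction with a trained classifier and reports no path followed from it at a DFT level. Bond orders (Wiberg, IAO basis) and IAO charges are ours, at B3LYP-D3(BJ)/def2-SVP on the set's geometries.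

What does the new bond look like at the saddle point? The optimised structure has N2-C8 at 1.64 Å at the transition state, with a bond order of 0.66 for N2-C8. The forecast of 1.60 Å for N2-C8 was 0.04 Å too short, which counts as a hit.

What of the old bond from the same nitrogen? In the same structure one finds N2-C6 at 1.67 Å. On that distance, the forecast of 2.10 Å for N2-C6 was 0.43 Å too long.

And the carbon-carbon bond that breaks? The geometry shows C8-C9 at 2.12 Å. In bond orders, the bond order of N2-C6 at the transition state, 0.64, is larger than that of C8-C9, 0.31. The remaining ring bond carries a bond order of 1.22 for C6-C9 at the transition state.

How far has each bond come? For the two bonds at nitrogen, N2-C8 has made 61% of its change in bond order, and N2-C6 has made 46% of its change in bond order. For the carbon-carbon bond, C8-C9 has made 68% of its change in bond order. Over all of them, the three forming and breaking bonds have made 58% of their change in bond order on average, and the analysis assigns a synchronicity of 0.90 at the transition state. The blind forecast that the transition state would be late does not hold: the saddle point is central.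

What are the energies on the two sides of the saddle point? The calculation finds a reaction energy of 56.6 kcal/mol. The way back has a reverse barrier above the separate products that comes to 11.0 kcal/mol.

How high is the climb in the forward direction? It comes out as a 67.6 kcal/mol barrier above the reactant. Against this number, the blind forecast of 70.0 kcal/mol for the barrier was 2.4 kcal/mol too high.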